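The step reads `CC[N-:5]/[N+:3](C)=[N:7]/C.N#CC[C:6]#[CH:4]>>CC[N:5]1[N:3](C)[N:7](C)[C:6](CC#N)=[CH:4]1`, and two bonds have to be made, N7-C6 and N5-C4, while no bond is drawn as breaking outright. N7-N3 drops to a single bond, and the triple bond C6-C4 is drawn as a double bond in the product. N5 carries the ethyl group and the formal negative charge, N3 carries a methyl group and the formal positive charge, and N7 carries the second methyl group. C6 bears the cyanomethyl group and C4 its hydrogen. In the product, N5, N3, N7, C6 and C4 form a ring of five atoms, and no formal charge remains.

The step drawn here, read from left to right, is a 1,3-dipolar cycloaddition of an azimine to an alkyne.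

How high is the barrier to this step, how much energy does the step release, and how far do those two numbers differ from one level to another? The saddle point and the minima on both sides were optimised at B3LYP-D3(BJ)/def2-SVP, and every other level in this discussion is a single point on those structures. The setting, unless another is named: electronic energy, B3LYP-D3(BJ)/def2-SVP, the gas phase, with a barrier measured from the separated molecules. For the step itself, the calculation gives an 11.2 kcal/mol barrier above the separated molecules, in electronic energy at B3LYP-D3(BJ)/def2-SVP in the gas phase. Its overall energy change comes out as a reaction energy of -57.4 kcal/mol between the separate, relaxed molecules of the two sides, in electronic energy at B3LYP-D3(BJ)/def2-SVP in the gas phase.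

What do these numbers become when only the basis set is exchanged? That exchange yields a 10.2 kcal/mol barrier above the separated molecules, in electronic energy at B3LYP-D3(BJ)/6-31G(d)//B3LYP-D3(BJ)/def2-SVP in the gas phase. On the same geometries, the overall change comes to a reaction energy of -56.8 kcal/mol between the separate, relaxed molecules of the two sides, in electronic energy at B3LYP-D3(BJ)/6-31G(d)//B3LYP-D3(BJ)/def2-SVP in the gas phase. In electronic energy in the gas phase, the change from B3LYP-D3(BJ)/def2-SVP to B3LYP-D3(BJ)/6-31G(d)//B3LYP-D3(BJ)/def2-SVP moves the barrier, counted from the separated molecules, by 1.0 kcal/mol: the two values count as about the same.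

What does a second functional give on that basis set? On those geometries, the answer is an 11.8 kcal/mol barrier above the separated molecules, in electronic energy at M06-2X/6-31G(d)//B3LYP-D3(BJ)/def2-SVP in the gas phase. The overall change stands at a reaction energy of -60.9 kcal/mol between the separate, relaxed molecules of the two sides, in electronic energy at M06-2X/6-31G(d)//B3LYP-D3(BJ)/def2-SVP in the gas phase. In electronic energy in the gas phase, the change from B3LYP-D3(BJ)/def2-SVP to M06-2X/6-31G(d)//B3LYP-D3(BJ)/def2-SVP moves the barrier, counted from the separated molecules, by 0.6 kcal/mol: the two values count as about the same.

And what of that functional on a third basis set? Here the calculation arrives at a 16.2 kcal/mol barrier above the separated molecules, in electronic energy at M06-2X/def2-TZVP//B3LYP-D3(BJ)/def2-SVP in the gas phase. The overall change is a reaction energy of -54.4 kcal/mol between the separate, relaxed molecules of the two sides, in electronic energy at M06-2X/def2-TZVP//B3LYP-D3(BJ)/def2-SVP in the gas phase. In electronic energy in the gas phase, the change from B3LYP-D3(BJ)/def2-SVP to M06-2X/def2-TZVP//B3LYP-D3(BJ)/def2-SVP raises the barrier, counted from the separated molecules, by 5.0 kcal/mol.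

Two further functionals share this third basis set, and each is taken in turn. The first of them provides a 13.8 kcal/mol barrier above the separated molecules, in electronic energy at PBE0-D3(BJ)/def2-TZVP//B3LYP-D3(BJ)/def2-SVP in the gas phase. Its figure for the overall change is a reaction energy of -58.1 kcal/mol between the separate, relaxed molecules of the two sides, in electronic energy at PBE0-D3(BJ)/def2-TZVP//B3LYP-D3(BJ)/def2-SVP in the gas phase. In electronic energy in the gas phase, the change from B3LYP-D3(BJ)/def2-SVP to PBE0-D3(BJ)/def2-TZVP//B3LYP-D3(BJ)/def2-SVP raises the barrier, counted from the separated molecules, by 2.6 kcal/mol.

The last of the series provides an 18.2 kcal/mol barrier above the separated molecules, in electronic energy at ωB97X-D/def2-TZVP//B3LYP-D3(BJ)/def2-SVP in the gas phase. For the overall change it has a reaction energy of -55.8 kcal/mol between the separate, relaxed molecules of the two sides, in electronic energy at ωB97X-D/def2-TZVP//B3LYP-D3(BJ)/def2-SVP in the gas phase. In electronic energy in the gas phase, the change from B3LYP-D3(BJ)/def2-SVP to ωB97X-D/def2-TZVP//B3LYP-D3(BJ)/def2-SVP raises the barrier, counted from the separated molecules, by 7.0 kcal/mol.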